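`[H]/[N:2]=[N:4]/N(C)[O:9][CH2:1]O`

C1-N4 has to be made and C1-O9 has to be broken in the step `[H]/[N:2]=[N:4]/N(C)[O:9][CH2:1]O>>[H]/[N:2]=[N+:4](/N(C)[O-:9])[CH2:1]O`. In this step, as in every member of its class, a carbon-nitrogen bond forms and a carbon-oxygen bond breaks; the members are steps that start from one molecule, all from two public data sets and recomputed here. The sorting looks at the changing bonds and at which of them share an atom, at nothing beyond in the molecule; the members hold up to 10 non-hydrogen atoms.

What is the starting molecule? It is an open chain. N2 carries a hydrogen and is doubly bonded to N4. N4 is singly bonded to a further nitrogen, which bears a methyl group and O9. O9 is bonded to C1, and C1 carries two hydrogens and a hydroxyl group.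

Where do the reacting atoms stand in that chain? O9 and N4 are both bonded to the nitrogen with the methyl group, and that nitrogen lies between them. C1 is the carbon of both changing bonds. C1, with its hydroxyl group and two hydrogens, changes its partner from O9 to N4 across that nitrogen.

What is new in the product? C1-N4 is the new bond. N4 now bears N2, the methyl-bearing nitrogen and C1, and it carries a formal positive charge. O9 is now bonded to the methyl-bearing nitrogen alone and carries a formal negative charge. The product is a neutral molecule with these two formal charges in it.

Both barriers are electronic energies in the gas phase, counted from the minimum at the reactant end of the path, on geometries from B3LYP-D3(BJ)/def2-SVP.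

-0.5 kcal/mol: by so much this step's barrier moves from B3LYP/def2-SVP, 58.8 kcal/mol, to B3LYP-D3(BJ)/def2-SVP, 58.3 kcal/mol. In its class, 120 steps computed alike, the same change comes to -0.8 kcal/mol in the median and to between -1.8 kcal/mol and -0.2 kcal/mol in eight of ten: this step lies inside that span. A median move of -0.8 kcal/mol is less than the scatter around it: the allowance counts for more than the median; what carries over to a next step computed alike is the barrier at B3LYP/def2-SVP plus the class's median, with an allowance of 1.0 kcal/mol, as an estimate of the barrier at B3LYP-D3(BJ)/def2-SVP: the sum lay that near in eight of ten or more of the steps counted. If nothing is added, this step's barrier at B3LYP/def2-SVP is 0.5 kcal/mol off the one at B3LYP-D3(BJ)/def2-SVP; the class's median added gives a sum of 58.0 kcal/mol, 0.3 kcal/mol away: within the allowance. This step is itself among the 120 steps counted. With the geometries unchanged, a better level, ωB97M-V/def2-TZVP, gives this step a barrier of 66.5 kcal/mol.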